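Start with what stays the same: both molecules are built on a four-membered ring that holds a carbonyl group and a methoxy group. Here is the trimethylsiloxy member, drawn as a reaction: `CO[C@@H:8]1[C:3](=O)[CH:9]=[C:5]1O[Si](C)(C)C>>CO/[CH:8]=[C:5](/O[Si](C)(C)C)[CH:9]=[C:3]=O`. And here is the 4-pyridyl member: `CO[C@H:8]1[C:3](=O)[CH:9]=[C:5]1c1ccncc1>>CO/[CH:8]=[C:5](/c1ccncc1)[CH:9]=[C:3]=O`.

Walk round the ring with me. The carbonyl carbon is C3, the methoxy group stands on C8, and C9 and C5 carry the ring double bond. What happens in the drawings? In both, C3-C8 breaks and the ring opens. C5-C8 rises to a double bond, C9-C5 drops to a single bond, and C3-C9 rises to a double bond. You end with an open chain and a ketene at C3.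

So what has been changed? The group on C5, and nothing else: a trimethylsiloxy group in one reaction, a 4-pyridyl group in the other. Where does that group sit relative to the reacting atoms? C5 is no end of the breaking bond, but it is joined to C8, which is. The group therefore sits next to an atom that loses a bond.

That leaves you with open questions. What does the swap do to the barrier? How far has the breaking bond come at each transition state? Where does each step end?

Take the barrier now, and note the convention for the energies: unless something else is named, barriers are counted from the reactant at its lowest located minimum and given in electronic energy, in the gas phase, at ωB97M-V/def2-TZVP//B3LYP-D3(BJ)/def2-SVP. Set the two members side by side, and from the trimethylsiloxy member to the 4-pyridyl member the barrier in electronic energy above the reactant at its lowest located minimum at ωB97M-V/def2-TZVP//B3LYP-D3(BJ)/def2-SVP in the gas phase goes down by 1.7 kcal/mol, from 38.7 kcal/mol to 37.0 kcal/mol.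

Now look at each transition state. C8, the neighbour of C5, is one end of C3-C8. The bond to ask about is C3-C8. How far has it gone? You need one more convention here: bond orders are Wiberg bond orders in the IAO basis, at B3LYP-D3(BJ)/def2-SVP. With that in hand, the share of its change in bond order that C3-C8 has made at the transition state of the trimethylsiloxy member, 60%, and that at the transition state of the 4-pyridyl member, 56%, are about the same. And where does each saddle point stand on its path? The transition state is central in both members.

Then go to the far end of the path, where the open chain lies. For the two products, the reaction energy in electronic energy between the reactant and the product, each at its lowest located minimum at ωB97M-V/def2-TZVP//B3LYP-D3(BJ)/def2-SVP in the gas phase for the 4-pyridyl member, -3.2 kcal/mol, is lower than that for the trimethylsiloxy member, 5.5 kcal/mol.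

How far does the effect on the barrier hang on the level? You can judge that from the geometry's own level, where the barrier in electronic energy above the reactant at its lowest located minimum at B3LYP-D3(BJ)/def2-SVP in the gas phase for the 4-pyridyl member, 32.7 kcal/mol, is lower than that for the trimethylsiloxy member, 35.2 kcal/mol.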